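I start at the reactant end of the path, with `C[C@@:6]12[C@H](C=O)[C@@H](C(F)(F)F)[C@@H:2]([N:3]=[N:7]1)[N:9]=[N:4]2`. I read the skeleton. It is a cage: two bridgehead carbons joined by three bridges of two atoms each. Every ring in this drawing has six members.

Now I put labels on it. The bridgeheads are C6 and C2. C6 carries a methyl group and C2 carries a hydrogen. One bridge is N3-N7, drawn as a double bond, with N7 on C6 and N3 on C2. The second bridge is N4-N9, also drawn double, with N4 on C6 and N9 on C2. The third bridge is two carbons. The one next to C6 carries the aldehyde group. The one next to C2 carries the trifluoromethyl group.

Next I read the other end of the reaction. One product is `C[C:6]1=[N:7][N:3]=[CH:2][C@H](C(F)(F)F)[C@H]1C=O`. The other is `[N:9]#[N:4]`. The six-membered ring that remains runs through C6, N7, N3, C2 and the two carbons of the third bridge. N4 and N9 leave as a molecule of their own.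

I write down the bond changes. C6-N4 breaks. N9-C2 breaks. Those are the two bonds that break, and no new bond forms between separate atoms. C6-N7 rises to a double bond. C2-N3 rises to a double bond. N3-N7 drops to a single bond. N4-N9 rises to a triple bond.

That gives me my questions. How high is the barrier? Where on the path does the transition state lie? Do C6-N4 and N9-C2 let go one after the other, or in one motion?

I fix my terms now. Barriers are counted from the minimum at the reactant end of the path; unless something else is named they are given in electronic energy, in the gas phase, at B3LYP-D3(BJ)/def2-SVP. By bond order is meant the Wiberg bond order in the IAO basis.

I walk along the path and keep my eye on the two bonds that break, C6-N4 and N9-C2. 29% into the stretch of the path in which the bonds change, the electronic energy at B3LYP-D3(BJ)/def2-SVP in the gas phase stands at 8.8 kcal/mol above the minimum at the reactant end of the path; C6-N4 is 1.83 Å long (bond order 0.55), N9-C2 is 1.79 Å long (0.59).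

Where does that put the transition state? The transition state lies at 29% of the stretch of the path in which the bonds change. Judged by how far the bond changes have come, the transition state is central.

Now I take the height of the climb. The computed climb is an 8.8 kcal/mol barrier in electronic energy above the minimum at the reactant end of the path at B3LYP-D3(BJ)/def2-SVP in the gas phase. Beside it stands an 11.6 kcal/mol barrier in electronic energy above the minimum at the reactant end of the path at ωB97M-V/def2-TZVP//B3LYP-D3(BJ)/def2-SVP in the gas phase.

I go on toward the product end and look at the same pair of bonds at a new place. 74% into the stretch of the path in which the bonds change, the electronic energy at B3LYP-D3(BJ)/def2-SVP in the gas phase stands at 10.9 kcal/mol below the minimum at the reactant end of the path; C6-N4 is 2.26 Å long (bond order 0.11), N9-C2 is 2.24 Å long (0.12).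

One question is left, the order of the two breaks. I take the whole path now. The path runs in one stage. Along the path C6-N4 and N9-C2 change together.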